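The forecaster could see the drawn structures, the bonds that change, the level of theory and the medium; it could see no energy, no length and no bond order of the calculation. The whole step reads `NC(=O)C1C[CH2:3]1.N=[C:2]=[CH2:6]>>[H]/N=[C:2](/[CH3:6])[CH:3]1CC1C(N)=O`. As to the names, partner A is `NC(=O)C1C[CH2:3]1`, which bears C3 and H3, and partner B is `[CH2:6]=[C:2]=N`, which bears C2 and C6. Partner A is a three-membered carbon ring that carries a primary amide group on one ring carbon; C3 is a neighbouring ring carbon and H3 is one of its hydrogens. Partner B is a chain of three heavy atoms in which C2 stands between the nitrogen and the methylene carbon C6. On the way to the product `[H]/N=[C:2](/[CH3:6])[CH:3]1CC1C(N)=O` the C3-H3 bond breaks, the C6-H3 bond forms and the C3-C2 bond forms. C6-C2, drawn double in partner B, drops to a single bond. C6 ends as a methyl carbon, and C2 ends as the imine carbon attached to the ring. The reacting atoms C3, H3, C6 and C2 form a ring of four atoms at the transition state.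

From these structures the forecaster reasoned that a thermal step through so small a ring of reacting atoms should demand a very difficult climb. It thought that polarity would help somewhat, since C2 should be the electrophilic site of partner B and C6 should carry nucleophilic character. The forecaster pictured H3 moving to C6 like a proton, while C3 was expected to take on the character of a carbanion and to attack C2. It reasoned that a carbon-hydrogen bond of the small ring should be comparatively acidic and that this should ease the climb a little against an ordinary alkane. The amide group was expected to give only inductive help, because the forecaster judged it to be unconjugated with C3. For the geometry, the forecaster argued that H3 should be about midway between its two carbons while the carbon-carbon bond forms. Both bonds to H3 should then be stretched to almost equal lengths, with the breaking one expected to be slightly the longer. A saddle point of that kind would look like neither end of the path, and the guess was central.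

The geometry comes first. In partner A the optimised structures start from a C3-H3 distance of 1.09 Å at the reactant end of the path, and the saddle point has a C3-H3 distance of 1.28 Å at the transition state. On this breaking bond, the forecast of 1.42 Å for C3-H3 is 0.14 Å longer than the calculated value and counts as a hit. The receiving carbon stands at a C6-H3 distance of 1.67 Å, against a C6-H3 distance of 1.10 Å at the product end of the path. The blind forecast of 1.40 Å for C6-H3 at the transition state is 0.27 Å shorter than the calculated value. The guess of almost equal bonds to H3, with the breaking one slightly the longer, does not hold: the forming bond is clearly the longer. The new carbon-carbon contact shows a C3-C2 distance of 1.81 Å and a C3-C2 distance of 1.50 Å at the product end of the path.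

How far each bond has come is a question for the bond orders, and the bond orders are of Wiberg's kind, in the IAO basis and the charges are IAO charges, at B3LYP-D3(BJ)/def2-SVP. By this count C3-H3 has made 52% of its change in bond order at the transition state, and C3-C2 has made 58% of its change in bond order. For the bond to the methylene carbon, C6-H3 has made 26% of its change in bond order. Across the set, the three forming and breaking bonds have made 45% of their change in bond order on average. Regarding the place of the saddle point on the path, the blind forecast that the transition state would be central holds: the transition state is central.

The height of the saddle point remains. For the energies a convention is needed: unless something else is named, an energy here is an electronic energy at M06-2X/def2-TZVP on geometries from B3LYP-D3(BJ)/def2-SVP in the gas phase, and a barrier is counted from the complex of the two partners. Splitting the energy of the saddle point between the partners yields an electronic distortion energy of partner A of 32.4 kcal/mol at B3LYP-D3(BJ)/def2-SVP in the gas phase. The other partner contributes an electronic distortion energy of partner B of 46.4 kcal/mol at B3LYP-D3(BJ)/def2-SVP in the gas phase. Against these stands an electronic interaction energy of -12.8 kcal/mol between the two distorted partners at the transition state at B3LYP-D3(BJ)/def2-SVP in the gas phase. Between its two ends the path has a reaction energy in electronic energy between the minima at the two ends of the path at M06-2X/def2-TZVP//B3LYP-D3(BJ)/def2-SVP in the gas phase that comes to -28.1 kcal/mol. The climb itself comes out as a barrier in electronic energy above the complex of the two partners at M06-2X/def2-TZVP//B3LYP-D3(BJ)/def2-SVP in the gas phase that comes to 75.3 kcal/mol. Set against this value, the blind forecast of 48.0 kcal/mol for the barrier in electronic energy above the complex of the two partners at M06-2X/def2-TZVP//B3LYP-D3(BJ)/def2-SVP in the gas phase lies 27.3 kcal/mol under the calculated value.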